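As drawn, the reactant is a chain: a methyl group on an imine nitrogen, a formamidine carbon, an amine nitrogen bearing a hydrogen, then two methylene groups and a hydroxyl group.

`C/[N:9]=[CH:7]/[NH:2][CH2:3][CH2:6]O>>C[N:9](/[CH:7]=[NH+:2]\[CH2-:3])[CH2:6]O`

In the drawn product the hydroxymethyl group sits on the nitrogen that carries the methyl group, and a methylene end with a formal negative charge stays beside a positively charged nitrogen. One bond forms, C6-N9, and one bond breaks, C6-C3.

Reactant end of the path, transition state, product end: in that order, the Wiberg orders (IAO basis, at B3LYP-D3(BJ)/def2-SVP) of the bonds that change: C6-N9 0.01, 0.37, 0.98; C6-C3 0.98, 0.41, 0.02; C3-N2 1.00, 1.17, 1.35; C7-N9 1.77, 1.50, 1.06; as drawn, N2-C7 also changes, from a single to a double bond.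

C6 is the methylene carbon that bears the hydroxyl group, and it is the atom common to both of these bonds. In the calculation, among the bonds that form or break the one furthest along at the transition state is C6-C3, which breaks, at 60% of its change in bond order; the one least far along is C6-N9, which forms, at 37%.

The synchronicity at the transition state is 0.76: it is counted only over the bonds that form or break (C6-N9 and C6-C3), not over those that only change their order, and 1 would mean that all of them have gone through the same share of their change in bond order.

In e, and once more in the order reactant end of the path, transition state, product end, the labelled atoms bear these IAO charges, at B3LYP-D3(BJ)/def2-SVP: C3 -0.15, -0.40, -0.41; C6 -0.03, -0.02, 0.07; N9 -0.36, -0.30, -0.24; C7 0.12, 0.04, -0.12; N2 -0.32, -0.19, -0.09.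

C3 is the methylene carbon next to the amine nitrogen, drawn as a carbanion in the product. For this step, the largest shift toward negative charge among the labelled atoms on the way to the transition state is C3's: 0.25 e.

N2 is the nitrogen that carries the hydrogen; it stands between C3 and the formamidine carbon C7 and is drawn with a formal positive charge in the product. According to the computed charges, on the way to the transition state N2 has become more positive by 0.13 e: the largest such shift among the labelled atoms.

The Wiberg orders of an atom's own changing bonds, summed at the reactant end of the path, then at the transition state, then at the product end: C3 (C6-C3 and C3-N2): 1.98, 1.58, 1.37, with a value at the transition state that is neither its lowest nor its highest by as much as 0.10.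

For the transfer of the hydroxymethyl group from carbon to nitrogen the calculation gives a barrier in electronic energy above the minimum at the reactant end of the path at ωB97M-V/def2-TZVP//B3LYP-D3(BJ)/def2-SVP in the gas phase that comes to 86.7 kcal/mol.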